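`C=C/[CH:7]=[N+:8](\C)[CH2-:6].C[C:2]#[C:9]C(F)F`

Both reactions use the same partner, `CC#CC(F)F`, and the same three-atom chain C7, N8, C6, with a methyl group on N8 and a bare methylene end at C6. The vinyl member is drawn as `C=C/[CH:7]=[N+:8](\C)[CH2-:6].C[C:2]#[C:9]C(F)F>>C=C[C@H:7]1[N:8](C)[CH2:6][C:2](C)=[C:9]1C(F)F`. The acetyl member starts from `[CH2-:6]/[N+:8](C)=[CH:7]/C(C)=O` and takes the same course. In both, C7-C9 forms and C6-C2 forms, while C9-C2 drops to a double bond and C7-N8 drops to a single bond. The vinyl product, `C=C[C@@H]1C(C(F)F)=C(C)CN1C`, has a five-membered ring, and the acetyl product has the same ring.

The one change sits on C7: a vinyl group in one member, an acetyl group in the other. C7 is itself a reacting atom, the carbon that takes on the new bond C7-C9. What does this swap do to the barrier? Does anything differ at C7-C9, the bond on the changed carbon, or at C6-C2, at the other end of the chain? And where does each reaction end?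

For the energies, here the level is ωB97M-V/def2-TZVP//B3LYP-D3(BJ)/def2-SVP in the gas phase, energies are told in electronic energy and a barrier is measured from the complex of the two partners, save where something else is named. In the calculation, from the acetyl member to the vinyl member the barrier in electronic energy above the complex of the two partners at ωB97M-V/def2-TZVP//B3LYP-D3(BJ)/def2-SVP in the gas phase goes down by 4.5 kcal/mol, from 9.8 kcal/mol to 5.3 kcal/mol.

Now the two transition states. In the vinyl member the reacting atoms form a ring of five atoms. The acetyl member's transition state is s-cis, with the carbonyl oxygen on the same side of its bond to C7 as the double bond C7-N8. To follow the bonds one at a time, a yardstick is needed, and by bond order is meant the Wiberg bond order in the IAO basis, at B3LYP-D3(BJ)/def2-SVP. Start with C7-C9, on the carbon that carries the change, then take C6-C2. For these bonds and for how evenly they change, the two members are about the same in the mean share of their change in bond order that the two forming bonds have made, the share of its change in bond order that C7-C9 has made, the share of its change in bond order that C6-C2 has made and the synchronicity, all at the transition state. Placed along the path, the transition state is early in both members.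

The step ends at the ring products, and the reaction energy in electronic energy between the minima at the two ends of the path at ωB97M-V/def2-TZVP//B3LYP-D3(BJ)/def2-SVP in the gas phase for the vinyl member, -75.9 kcal/mol, is lower than that for the acetyl member, -65.9 kcal/mol.

A closing pair of barriers comes straight from the geometry calculations: there is a barrier of 9.1 kcal/mol in electronic energy above the complex of the two partners at B3LYP-D3(BJ)/def2-SVP in the gas phase for the acetyl member, beside a barrier of 5.3 kcal/mol in electronic energy above the complex of the two partners at B3LYP-D3(BJ)/def2-SVP in the gas phase for the vinyl member.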